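In the reaction `O/[CH:8]=[CH:5]/[CH3:7].C[C:6](C)=[NH:2]>>C[C:6](C)([NH2:2])[CH:8](O)[CH:5]=[CH2:7]`, a hydroxyl group sits on C8 of the enol, which also carries one hydrogen, and the neighbouring alkene carbon C5 carries the methyl carbon C7, which holds H7 among its three hydrogens. The partner is an imine: C6 carries two methyl groups and a double bond to N2, and N2 bears one hydrogen. A class means here the same pattern of bonds that form, break or change their order, between the same elements; its members are steps of two public data sets, computed anew. The step joins the two molecules through C6-C8, which forms between the imine carbon and the hydroxyl-bearing carbon of the enol. In the same step H7 passes from carbon to nitrogen: C7-H7 breaks and N2-H7 forms. Three other bonds change their order: C8-C5 drops to a single bond, C6-N2 drops to a single bond, and C7-C5 rises to a double bond. Neither the hydroxyl group on C8 nor the two methyl groups on C6 has a bond among those that change. At the saddle point the reacting atoms form a ring of six atoms, which runs N2, C6, C8, C5, C7, H7 and back to N2. The product is an amino alcohol with its amino and hydroxyl groups on neighbouring carbons: C6 now bears the amino group, made up of N2 with the former H7 and its original hydrogen, beside its two methyl groups, and C8 bears the hydroxyl group, one hydrogen and a vinyl group, whose terminal methylene is C7. With four different substituents, C8 is a stereocentre, and the drawn product leaves its configuration open. Both barriers are electronic energies in the gas phase, counted from the separated molecules, on geometries from B3LYP-D3(BJ)/def2-SVP. Between M06-2X/def2-TZVP and ωB97M-V/def2-TZVP this step's barrier moves by +2.2 kcal/mol: from 33.7 kcal/mol to 35.9 kcal/mol. For that change the class's median is +1.4 kcal/mol over 52 steps computed alike; eight of ten lie between +0.3 kcal/mol and +2.1 kcal/mol; this step lies over the upper end of that span. The barrier at M06-2X/def2-TZVP with the class's median added came within 1.1 kcal/mol of the barrier at ωB97M-V/def2-TZVP in eight of ten or more of these steps: allow for as much on a next step of the class. For this step too the sum came within the allowance: 35.1 kcal/mol, 0.8 kcal/mol from its barrier at ωB97M-V/def2-TZVP; the allowance is the longer of the span's two sides, so a step beyond the span's nearer end can still lie within the allowance; with nothing added the two barriers lie 2.2 kcal/mol apart; this step is one of the 52 steps counted.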